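The bonds that have to be made, and the double bonds that have to become single, carry the atom labels of `[H]/[N:9]=[CH:5]/[CH:2]=[C:3](N)N>>N[C:3]1(N)[C@H:2]2[NH:9][C@H:5]21`. This step is classed by the bonds that change in it: a carbon-carbon bond forms, a carbon-nitrogen bond forms, a carbon-carbon double bond becomes a single bond and a carbon-nitrogen double bond becomes a single bond; the other members are steps that start from one molecule, taken from a public data set and computed anew, that share this pattern. Of a structure only the changing bonds, and which of them have an atom in common, decide on membership; 9 non-hydrogen atoms is the largest member's size. The reactant is a single open-chain molecule whose backbone runs N9, C5, C2, C3. N9 bears one hydrogen and is doubly bonded to C5. C5 bears one hydrogen and is singly bonded to C2. C2 bears one hydrogen and is doubly bonded to C3, and C3 carries two amino groups and no hydrogen. The new bonds link atoms across the chain: C3-C5 forms between the carbon with the two amino groups and C5, and C2-N9 forms between C2 and the imine nitrogen. C3-C2 drops to a single bond, and C5-N9 drops to a single bond. At the saddle point the reacting atoms form a ring of four atoms, in the order C3, C5, N9, C2. The product is a bicyclic molecule with two three-membered rings, one made of C2, C3 and C5 and the other of C2, N9 and C5, and the two rings have C2 and C5 in common. C3 now bears two amino groups and two ring carbons, C2 and C5 each bear one hydrogen, and N9 bears one hydrogen between its two ring carbons. Both barriers count from the minimum at the reactant end of the path, at B3LYP-D3(BJ)/def2-SVP in the gas phase, with geometries and harmonic frequencies of that level; in this class one molecule passes through the saddle point. To the electronic barrier is added the change in zero-point energy, the energy that a molecule's vibrations keep even at absolute zero. This step's barrier goes from 89.8 kcal/mol in electronic energy to 87.6 kcal/mol with zero-point energy: by -2.2 kcal/mol. 77 of this class's steps give a median correction of -1.9 kcal/mol; their middle four fifths span -2.8 kcal/mol to -0.5 kcal/mol; the step told here lies inside that range. With only the electronic barrier of a further step in hand: take off 1.9 kcal/mol, keep 1.4 kcal/mol as margin; at least four of five counted steps lay inside. Here: 87.9 kcal/mol with the median correction, 87.6 kcal/mol by the calculation: 0.3 kcal/mol apart, inside the margin.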